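In `CC(=O)Oc1ccc[c:4]([N:5]=[N+:9]=[N-:2])[n:1]1>>CC(=O)Oc1ccc[c:4]2[n:5][n:9][n:2][n:1]12` the one bond to be made is N1-N2, and every bond present on the left stays in place on the right, with C4-N5, N5-N9 and N9-N2 changing order as they become aromatic. As drawn, from left to right, this step is an azide-tetrazole ring closure.

The reactant, `CC(=O)Oc1ccc[c:4]([N:5]=[N+:9]=[N-:2])[n:1]1`, is a pyridine with two substituents, one on each carbon next to the ring nitrogen N1. On C4 stands the azide group, a chain of three nitrogens: N5 is bonded to C4, N9 is the middle atom and carries the formal positive charge, and N2 is the terminal atom and carries the formal negative charge. On the other carbon next to N1 stands an acetate group, bonded through its ester oxygen; none of the changing bonds touches it. The three remaining ring carbons bear hydrogen. In the reactant N1 has two neighbours, both ring carbons, and the azide chain is attached to C4, the atom joined directly to N1. N1 and N2 thus stand at the two ends of a five-atom sequence, N1, C4, N5, N9, N2, and joining these ends closes a ring.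

The product, `CC(=O)Oc1ccc[c:4]2[n:5][n:9][n:2][n:1]12`, has a new five-membered ring of one carbon and four nitrogens, fused to the retained six-membered ring through the shared atoms C4 and N1. N1 now bears three bonds, to C4, to N2 and to the carbon carrying the acetate group, and the formal charges of the azide group are gone. C4-N5, drawn single on the left, gains double-bond character as a bond of the new ring. N9-N2, drawn double in the azide group, stands in the new ring on the right.

Geometries from B3LYP-D3(BJ)/def2-SVP; on them electronic energies in the gas phase, barriers from the reactant at its lowest located minimum. At B3LYP/def2-SVP this step's barrier is 23.4 kcal/mol, at B3LYP-D3(BJ)/def2-SVP 22.7 kcal/mol: a move by -0.7 kcal/mol. Over 355 steps of the class, computed alike, that change has a median of -0.6 kcal/mol; its middle eight tenths run from -1.0 kcal/mol to -0.5 kcal/mol: this step lies inside that span. A next step of this class computed alike: its barrier at B3LYP/def2-SVP plus the class's median, give or take 0.4 kcal/mol, is what to expect at B3LYP-D3(BJ)/def2-SVP: it held in eight of ten or more of these steps. Tried on this step: 22.8 kcal/mol expected, 22.7 kcal/mol found at B3LYP-D3(BJ)/def2-SVP: off by 0.1 kcal/mol, inside the allowance.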